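In the carbene `C[O:1][C:6]Cl`, the reacting carbon C6 carries two substituents, a chlorine atom and the methoxy oxygen O1. Its partner, the hydrosilane `C[SiH:3](C)C`, has three methyl groups and the hydrogen H3 on the silicon Si3. The right side of the drawing is the single molecule `C[O:1][C@H:6](Cl)[Si:3](C)(C)C`. As drawn, from left to right, this step is an insertion of a singlet carbene into the Si-H bond of a hydrosilane. Two bonds are new on the product side: C6-Si3 forms, joining the carbene carbon to the silicon, and C6-H3 forms, placing H3 on that carbon. One bond is gone: Si3-H3 breaks, and H3 passes from silicon to carbon. In the product C6 bears four different atoms, namely O1, chlorine, Si3 and the former H3, and the drawing gives this stereocentre one defined configuration. Si3 has C6 as its fourth neighbour, in the position that H3 has on the left side. Reaction energies are differences between the separate, relaxed molecules of the two sides; the geometries come from B3LYP-D3(BJ)/def2-SVP and stay the same at both levels; all energies are electronic energies in the gas phase. This step's reaction energy reads -59.6 kcal/mol at B3LYP/def2-SVP and -65.9 kcal/mol at B3LYP-D3(BJ)/def2-SVP; that is a shift of -6.3 kcal/mol. Within the class, over 39 counted steps, the median shift is -6.7 kcal/mol and eight of ten fall between -8.3 kcal/mol and -5.0 kcal/mol; among those counted, this step lies inside that span. Given a further step of the class, the class's rule gives that step's reaction energy at B3LYP-D3(BJ)/def2-SVP as the one at B3LYP/def2-SVP less 6.7 kcal/mol; 1.7 kcal/mol is the margin, that span's farthest reach from its median; the margin is on the shift between the two levels alone, not on how accurate either level is. This step by the rule: -59.6 kcal/mol less 6.7 kcal/mol comes to -66.3 kcal/mol; the value computed at B3LYP-D3(BJ)/def2-SVP is -65.9 kcal/mol; the two values lie 0.4 kcal/mol apart, inside the margin.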